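`C#[C:5][N:3](C)[C:4](C)=[O:9]`

N3 carries a methyl group, an ethynyl group through C5 and an acetyl group through C4, and the step as drawn is `C#[C:5][N:3](C)[C:4](C)=[O:9]>>C#[C:5][O:9]/[C:4](C)=[N:3]/C`. The steps of one class all share one pattern of changing bonds between the same elements; in this step a carbon-oxygen bond forms, a carbon-nitrogen bond breaks, a carbon-nitrogen single bond becomes a double bond and a carbon-oxygen double bond becomes a single bond; the members are steps that start from one molecule, taken from two public data sets and computed anew. The class takes in which changing bonds share an atom and leaves out all else in a structure; in size the members go up to 10 non-hydrogen atoms. The reactant is one neutral open-chain molecule, and with those three groups on N3 it is a tertiary amide. C4 is its carbonyl carbon, doubly bonded to O9, with a methyl group as its third neighbour. C5 is the inner carbon of the alkyne, and its triple bond runs out to a terminal carbon with one hydrogen on it. The ethynyl group shifts from N3 to O9 in this one step: C5-O9 forms and N3-C5 breaks. N3-C4 rises to a double bond, and C4-O9 drops to a single bond. At the transition state, C5, N3, C4 and O9 make up a ring of four atoms. The product is an open-chain imidate. O9 now bears the ethynyl group, and N3, with two neighbours, bears the methyl group and the new double bond to C4. The geometries come from B3LYP-D3(BJ)/def2-SVP; the barriers, electronic energies in the gas phase, count from the minimum at the reactant end of the path. 60.9 kcal/mol at M06-2X/def2-TZVP, 58.8 kcal/mol at ωB97M-V/def2-TZVP: this step's barrier moves by -2.1 kcal/mol between the two. For that change the class's median is -2.3 kcal/mol over 122 steps computed alike; eight of ten lie between -3.6 kcal/mol and -1.6 kcal/mol; this step lies inside that span. What carries over to a next step computed alike is the barrier at M06-2X/def2-TZVP plus the class's median, with an allowance of 1.3 kcal/mol, as an estimate of the barrier at ωB97M-V/def2-TZVP: of the steps counted, eight of ten or more bear that out. Taken as it is, this step's barrier at M06-2X/def2-TZVP misses the one at ωB97M-V/def2-TZVP by 2.1 kcal/mol; the sum with the median, 58.6 kcal/mol, is 0.2 kcal/mol off, within the allowance. This step belongs to the 122 steps counted.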